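Notes to self on the azide plus bromoalkyne case. The forecaster thought at once of a ring closure in a single event, in which a three-atom unit would meet a two-atom unit. The forecaster reasoned that the end nitrogen of the three-atom unit should be the keener attacker (a mistake, since an azide's more nucleophilic end is the substituted nitrogen), so the end nitrogen's contact to the methyl-bearing carbon was expected to be the tighter one at the saddle point. The contact between the isopropyl-bearing nitrogen and the bromine-bearing carbon was expected to trail, and the forecaster assumed that this pairing would be the awkward one. For the energy, the forecaster argued that the three-atom unit would have to bend and the substituents of the triple bond would have to lean back before any bonding could begin, so the reaction should be sluggish. The forecaster pictured both contacts as stretched at the saddle point, yet it thought both would be engaged enough for the geometry to sit midway between the two ends of the path.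

Now the structures as drawn, to keep the labels straight. The whole reaction is `CC(C)[N:2]=[N+:6]=[N-:5].C[C:1]#[C:8]Br>>CC(C)[n:2]1[n:6][n:5][c:1](C)[c:8]1Br`. For the names used from here on: partner A is `CC(C)[N:2]=[N+:6]=[N-:5]`, which bears N2, N5 and N6, and partner B is `C[C:1]#[C:8]Br`, which bears C1 and C8. N2 carries the isopropyl group, N6 is the middle nitrogen with the formal positive charge, and N5 is the end nitrogen with the formal negative charge. C1 carries the methyl group and C8 carries the bromine. N2-C8 forms and N5-C1 forms, and nothing is marked as breaking. The product `C[c:1]1[n:5][n:6][n:2](C(C)C)[c:8]1Br` is a five-membered ring with three nitrogens in a row, with the bromine next to the isopropyl-bearing nitrogen. At the saddle point the reacting atoms N2, N6, N5, C1 and C8 form a ring of five atoms.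

Geometry comes next, one new bond at a time. For the contact on the bromine side, the optimised saddle point has an N2-C8 distance of 2.18 Å at the transition state. The forecast of 2.30 Å for N2-C8 is 0.12 Å longer than the calculated value and counts as a hit. On the methyl side the same structure shows an N5-C1 distance of 2.25 Å. As to that distance, the forecast of 2.15 Å for N5-C1 is 0.10 Å shorter than the calculated value and counts as a hit. The guess that N5-C1 would be the tighter contact does not hold, though: N2-C8 is the shorter of the two. For reference, the finished ring ends with an N2-C8 distance of 1.36 Å at the product end of the path and an N5-C1 distance of 1.36 Å.

How far along are the bonds at that point? A convention to note down: charges are IAO charges and bond orders are Wiberg bond orders in the IAO basis, at B3LYP-D3(BJ)/def2-SVP. In the calculation, the bond order of N2-C8 at the transition state, 0.27, and that of N5-C1, 0.26, are about the same. Among the bonds that are already there, the saddle point shows a bond order of 1.47 for N2-N6 at the transition state, a bond order of 2.14 for N6-N5 and a bond order of 2.48 for C8-C1. Expressed as progress, the two forming bonds have made 21% of their change in bond order on average. The index for how evenly the changes go is a synchronicity of 0.94 at the transition state, and the path runs in one stage. Where the saddle point sits on the path: the blind forecast that the transition state would be central does not hold: the transition state is early.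

What does it cost to reach that shape? The convention for energies: barriers are counted from the separated molecules; unless something else is named they are given in electronic energy, in the gas phase, at ωB97M-V/def2-TZVP//B3LYP-D3(BJ)/def2-SVP. Splitting the climb into its parts, bending the three nitrogens takes 17.0 kcal/mol of electronic energy to distort partner A into its transition-state shape at B3LYP-D3(BJ)/def2-SVP in the gas phase. The triple-bond component needs 10.9 kcal/mol of electronic energy to distort partner B into its transition-state shape at B3LYP-D3(BJ)/def2-SVP in the gas phase. Set against these stands an electronic interaction energy of -13.4 kcal/mol between the two distorted partners at the transition state at B3LYP-D3(BJ)/def2-SVP in the gas phase. Charge moves between the two as well: partner A has given up 0.05 e of charge at the transition state. On the orbital side, the gap from the HOMO of partner B to the LUMO of partner A at B3LYP-D3(BJ)/def2-SVP, 6.3 eV, is smaller than the gap from the HOMO of partner A to the LUMO of partner B at B3LYP-D3(BJ)/def2-SVP, 7.2 eV.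

A continuum check is worth a line for later: going from the gas phase to the SMD (solvation model based on density) continuum model of acetonitrile at B3LYP-D3(BJ)/def2-SVP, in electronic energy, moves the barrier, counted from the separated molecules, by 0.9 kcal/mol, which counts as about the same. The other end of the path lies at a reaction energy of -77.0 kcal/mol in electronic energy between the separate, relaxed molecules of the two sides at ωB97M-V/def2-TZVP//B3LYP-D3(BJ)/def2-SVP in the gas phase.

Finally the height itself, with the spread over methods kept in view. The optimisation method itself yields a barrier of 14.4 kcal/mol in electronic energy above the separated molecules at B3LYP-D3(BJ)/def2-SVP in the gas phase. Another single-point functional delivers a barrier of 22.7 kcal/mol in electronic energy above the separated molecules at ωB97X-D/def2-TZVP//B3LYP-D3(BJ)/def2-SVP in the gas phase. The reference number for these notes is a barrier of 20.0 kcal/mol in electronic energy above the separated molecules at ωB97M-V/def2-TZVP//B3LYP-D3(BJ)/def2-SVP in the gas phase. The blind forecast of 22.0 kcal/mol for the barrier in electronic energy above the separated molecules at ωB97M-V/def2-TZVP//B3LYP-D3(BJ)/def2-SVP in the gas phase lies 2.0 kcal/mol over the calculated value and counts as a hit.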